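Bonds to make and break in `COC(=O)[N-:4][N+:1](C)=[CH2:9].c1cc([C:5]#[CH:7])ccn1>>COC(=O)[N:4]1[N:1](C)[CH2:9][C:5](c2ccncc2)=[CH:7]1`: C9-C5 and N4-C7 form, and no connection between two atoms is lost. As drawn, from left to right, this step is a 1,3-dipolar cycloaddition of an azomethine imine to an alkyne.

The azomethine imine is an open chain. N1 carries a formal positive charge, a methyl group and a double bond to C9, a methylene end with two hydrogens. N4, bonded to N1, carries a formal negative charge and a methoxycarbonyl group, attached through its carbonyl carbon. The alkyne is a terminal one: C7 bears a single hydrogen, and C5 is bonded to a pyridine ring, at the ring carbon para to the ring nitrogen. That pyridine ring is six-membered, with one nitrogen in it.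

The right side is one neutral molecule with no formal charges drawn. Its new ring has five members. They run N4, N1, C9, C5, C7 and back to N4, which puts the two nitrogens next to each other in the ring. The new connections pair the methylene end C9 with the pyridine-bearing C5, and the ester-bearing N4 with the hydrogen-bearing C7. C9-N1 drops to a single bond. C5-C7, drawn triple in the alkyne, is drawn double in the product, and C9 is now a ring methylene between N1 and C5.

Reaction energies are differences between the separate, relaxed molecules of the two sides; both levels are run on one set of geometries, from B3LYP-D3(BJ)/def2-SVP; all energies are electronic energies in the gas phase. For this step the calculation gives a reaction energy of -59.4 kcal/mol at B3LYP/def2-SVP and of -67.0 kcal/mol at B3LYP-D3(BJ)/def2-SVP; that is a shift of -7.6 kcal/mol. Over 137 counted steps of this class, the median shift is -7.9 kcal/mol and eight of ten fall between -9.4 kcal/mol and -6.8 kcal/mol; this step, one of those counted, lies inside that span. On a further step of the class, take 7.9 kcal/mol off the value at B3LYP/def2-SVP, and the result estimates its reaction energy at B3LYP-D3(BJ)/def2-SVP, with a margin of 1.5 kcal/mol (how far the span above reaches from its median); the margin is on the shift between the two levels alone, not on how accurate either level is. Applied to this step, the rule turns -59.4 kcal/mol into -67.3 kcal/mol (less 7.9 kcal/mol); the calculation at B3LYP-D3(BJ)/def2-SVP has -67.0 kcal/mol, a gap of 0.3 kcal/mol, inside the margin.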